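I start with what the forecaster could see. It had the drawn structures, the list of bonds that change, and the questions to answer. It had no energy, no length and no bond order from any calculation.

Let me read the same structures myself. The reactant is `[H]/N=[CH:1]/[N:5](N)[C:4](=C)[NH:2]C`. C1 is a carbon with one hydrogen, doubly bonded to an outer nitrogen that bears a hydrogen. C1 is also bonded to N5. N5 carries an amino group and is bonded to C4. C4 carries a terminal methylene group through a double bond, and it is bonded to N2. N2 bears a hydrogen and a methyl group.

Now the products, `[H]/N=[CH:1]/[NH:2]C` and `C=[C:4]=[N:5]N`. In one of them C1 is attached to N2. In the other, C4 is doubly bonded to N5 and keeps its methylene group. I commit to the bookkeeping. N2-C1 forms. N5-C1 breaks. N2-C4 breaks. N5-C4 rises to a double bond. The reacting atoms C1, N5, C4 and N2 form a ring of four atoms at the transition state.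

Next, the forecast. The forecaster pictured the lone pair on N2 attacking C1. It reasoned that C1 would release N5 as the new bond came in, and that the lone pair on N5 would then push toward C4 and expel N2 from it. The forecaster thought several features should ease the step. It judged N2 to be a good nucleophile. It reasoned that the imine group on C1 should supply a low acceptor orbital, so that lone pairs would do much of the work. It thought the amino group on N5 should strengthen that nitrogen's push. Against this, the forecaster argued that the cumulated product should be costly to make, and that the four-centre geometry would set the height of the barrier. For the geometry it expected the forming bond to be still long and the breaking bond to be stretched but only partly gone. The forecaster reasoned that bond making and bond breaking would both be about midway, so the transition state should be central.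

Now the calculation, one question at a time. I take the geometry of the four-membered frame to begin with. How close has N2 come to C1? The optimised saddle point has N2-C1 at 1.67 Å at the transition state. The forecast of 1.95 Å for N2-C1 is 0.28 Å longer than the calculated value. For reference, the finished bond appears as N2-C1 at 1.36 Å at the product end of the path.

Then the bond that C1 gives up. It begins as N5-C1 at 1.38 Å at the reactant end of the path, and the saddle point shows N5-C1 at 1.88 Å at the transition state. On this distance, the forecast of 1.75 Å for N5-C1 is 0.13 Å shorter than the calculated value and counts as a hit.

The remaining breaking bond is N2-C4. The computed path has N2-C4 at 1.36 Å at the reactant end of the path and N2-C4 at 1.47 Å at the transition state.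

Lengths alone do not tell me how far each bond has come. I need bond orders, and a convention for them: by bond order is meant the Wiberg bond order in the IAO basis, by charge the IAO charge, at B3LYP-D3(BJ)/def2-SVP. With that fixed, N2-C1 has made 55% of its change in bond order at the transition state, and N5-C1 has made 57% of its change in bond order. For the other bond to N2, N2-C4 has made 24% of its change in bond order. As for the sequence, along the path N2-C4 lags behind N2-C1. Across the frame, the three forming and breaking bonds have made 45% of their change in bond order on average at the transition state. Where on the path does that put the saddle point? The blind forecast that the transition state would be central holds: the saddle point is central.

I also want to see where the charge goes on the two nitrogens. The reactant has N5 with a charge of -0.06 e at the reactant end of the path, and the saddle point has N5 with a charge of -0.36 e at the transition state. On the other nitrogen I find N2 with a charge of -0.34 e at the reactant end of the path and then N2 with a charge of -0.14 e at the transition state.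

Only the energies are left. The convention comes before any value: energies are given in electronic energy at ωB97M-V/def2-TZVP//B3LYP-D3(BJ)/def2-SVP in the gas phase, unless something else is named, and a barrier is counted from the minimum at the reactant end of the path. From end to end, the step comes with a 22.8 kcal/mol reaction energy in electronic energy between the minima at the two ends of the path at ωB97M-V/def2-TZVP//B3LYP-D3(BJ)/def2-SVP in the gas phase. How high is the climb to the four-membered saddle point? The calculation finds a barrier of 73.0 kcal/mol in electronic energy above the minimum at the reactant end of the path at ωB97M-V/def2-TZVP//B3LYP-D3(BJ)/def2-SVP in the gas phase. Set against that height, the blind forecast of 33.0 kcal/mol for the barrier in electronic energy above the minimum at the reactant end of the path at ωB97M-V/def2-TZVP//B3LYP-D3(BJ)/def2-SVP in the gas phase lies 40.0 kcal/mol under the calculated value.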